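What has to be known before any barrier can be trusted? The drawn structures come first. `C[c:9]1[n:3][n:5][cH:4][n:2][n:1]1` is a six-membered ring of four nitrogen and two carbon atoms. On that ring, C9 carries a methyl group and C4 carries a hydrogen. In `O=[N+]([O-])/[CH:6]=[CH:8]/C(F)(F)F`, the alkene carbon C6 bears the nitro group and C8 bears the trifluoromethyl group. Two new bonds form: C9-C8 and C4-C6. C8-C6 drops to a single bond, and N1-N2 and N3-N5 each rise to a double bond. In the product `C[C@:9]12[N:3]=[N:5][C@H:4]([N:2]=[N:1]1)[C@H:6]([N+](=O)[O-])[C@H:8]2C(F)(F)F`, C6 and C8 bridge C4 and C9.

How high is the saddle point on the way there, and what exactly does "high" mean? A sceptic wants the convention before the figure. Here, barriers are counted from the separated molecules; unless something else is named they are given in electronic energy, in the gas phase, at ωB97M-V/def2-TZVP//B3LYP-D3(BJ)/def2-SVP. For this step the calculation finds a 19.2 kcal/mol barrier in electronic energy above the separated molecules at ωB97M-V/def2-TZVP//B3LYP-D3(BJ)/def2-SVP in the gas phase.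

What does that figure leave out? It holds no vibrational energy. Adding the zero-point energy gives a 20.7 kcal/mol barrier in electronic energy with zero-point energy above the separated molecules at ωB97M-V/def2-TZVP//B3LYP-D3(BJ)/def2-SVP in the gas phase. As a shift, going from electronic energy to electronic energy with zero-point energy at B3LYP-D3(BJ)/def2-SVP in the gas phase raises the barrier, counted from the separated molecules, by 1.5 kcal/mol.

Does the answer move again with enthalpy? The same saddle point has a 19.7 kcal/mol barrier in enthalpy above the separated molecules at ωB97M-V/def2-TZVP//B3LYP-D3(BJ)/def2-SVP in the gas phase. Seen as a shift, going from electronic energy to enthalpy at B3LYP-D3(BJ)/def2-SVP in the gas phase moves the barrier, counted from the separated molecules, by 0.5 kcal/mol, which counts as about the same.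

And with free energy? The harmonic treatment brings a 35.8 kcal/mol barrier in free energy (harmonic, 1 atm) above the separated molecules at ωB97M-V/def2-TZVP//B3LYP-D3(BJ)/def2-SVP in the gas phase. The corresponding shift is plain: going from electronic energy to free energy (harmonic, 1 atm) at B3LYP-D3(BJ)/def2-SVP in the gas phase raises the barrier, counted from the separated molecules, by 16.6 kcal/mol.

Does the handling of the low modes matter? Treating them after Grimme yields a 35.8 kcal/mol barrier in free energy (low modes after Grimme, 1 atm) above the separated molecules at ωB97M-V/def2-TZVP//B3LYP-D3(BJ)/def2-SVP in the gas phase.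

One choice remains open, the standard state. The standard state of a free energy for dissolved molecules is the reference concentration at which each species is taken to be present. Moving to the concentration scale gives a 33.9 kcal/mol barrier in free energy (harmonic, 1 M) above the separated molecules at ωB97M-V/def2-TZVP//B3LYP-D3(BJ)/def2-SVP in the gas phase. With the Grimme treatment, the step has a 33.9 kcal/mol barrier in free energy (low modes after Grimme, 1 M) above the separated molecules at ωB97M-V/def2-TZVP//B3LYP-D3(BJ)/def2-SVP in the gas phase.

The last thing to ask about is the method. What happens if the geometries stay as they are and only the energy evaluation changes? Across the methods, the barrier in electronic energy above the separated molecules in the gas phase, always with the saddle point and the minima on both sides as optimised at B3LYP-D3(BJ)/def2-SVP, comes to 14.0 kcal/mol at B3LYP-D3(BJ)/def2-SVP, 13.5 kcal/mol at B3LYP-D3(BJ)/6-31G(d), 19.1 kcal/mol at M06-2X/def2-TZVP and 19.2 kcal/mol at ωB97M-V/def2-TZVP. Taking the smaller basis first, going from B3LYP-D3(BJ)/def2-SVP to B3LYP-D3(BJ)/6-31G(d)//B3LYP-D3(BJ)/def2-SVP, in electronic energy in the gas phase, moves the barrier, counted from the separated molecules, by 0.4 kcal/mol, which counts as about the same. For the other functional, going from B3LYP-D3(BJ)/def2-SVP to M06-2X/def2-TZVP//B3LYP-D3(BJ)/def2-SVP, in electronic energy in the gas phase, raises the barrier, counted from the separated molecules, by 5.1 kcal/mol.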